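`CC(C)[C:8]#[N+:4][O-:3].CO[C:9]#[CH:6]>>CO[c:9]1[c:8](C(C)C)[n:4][o:3][cH:6]1`

`CC(C)[C:8]#[N+:4][O-:3].FC(F)(F)[C:9]#[CH:6]>>CC(C)[c:8]1[n:4][o:3][cH:6][c:9]1C(F)(F)F`

The two reactions shown share their class: either one, taken from left to right as drawn, is a 1,3-dipolar cycloaddition of a nitrile oxide to an alkyne.

Same in both the methoxy member and the trifluoromethyl member: the nitrile oxide on the left-hand side, with an isopropyl group on C8, a triple bond C8-N4, and O3 on N4, a formal plus charge on N4 and a formal minus charge on O3. Its partner on the left-hand side is a terminal alkyne with the triple bond C9-C6 and a hydrogen on C6. On the right-hand side each member has a single molecule, a five-membered ring running O3, N4, C8, C9, C6. Two bonds are new, the same two in both members: C8-C9 forms and O3-C6 forms. C8-N4 and C9-C6 are triple on the left-hand side and double in the ring as drawn, and the formal charges on N4 and O3 are gone. The one changed group: a methoxy group in the methoxy member, bound through its oxygen, and a trifluoromethyl group in the trifluoromethyl member, bound through its carbon. On the left-hand side it sits directly on the alkyne carbon C9. On the right-hand side it sits on ring atom C9, whose neighbours there are C8 and C6, so on both sides the group stands on an atom whose bonds change.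

A reaction energy is, for both members, the difference between the separate, relaxed molecules of the two sides, left-hand side subtracted from right-hand side; reaction energies are ranked with their signs, the more negative being the lower, and not ranked at 1.0 kcal/mol or less apart; gas phase and electronic energy are common to the four reaction energies; the same structures, those optimised at B3LYP-D3(BJ)/def2-SVP, are used at both levels.

The methoxy member has a reaction energy of -85.3 kcal/mol at B3LYP-D3(BJ)/def2-SVP, the trifluoromethyl member one of -88.0 kcal/mol; the difference comes to 2.7 kcal/mol, and the lower value belongs to the trifluoromethyl member.

Taken at B3LYP-D3(BJ)/def2-TZVP, the reaction energy is -78.6 kcal/mol in the methoxy member's case and -80.4 kcal/mol in the trifluoromethyl member's; the trifluoromethyl member's reaction energy is the lower of the two, by 1.8 kcal/mol.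

The difference, the trifluoromethyl member's reaction energy less the methoxy member's, is what a formal exchange would cost or give: the trifluoromethyl member's reaction forwards together with the methoxy member's backwards.

The step from B3LYP-D3(BJ)/def2-SVP to B3LYP-D3(BJ)/def2-TZVP changes the reaction energy of the methoxy member by +6.7 kcal/mol and that of the trifluoromethyl member by +7.6 kcal/mol; with its sign, the difference is -2.7 kcal/mol before and -1.8 kcal/mol after the change, 0.9 kcal/mol apart.

Within the class (245 counted pairs from 172 reactions), a pair's difference changes by a median of 0.4 kcal/mol, against 6.1 kcal/mol for a reaction energy alone, both as sizes; in eight pairs out of ten the change is 0.9 kcal/mol or less; 156 pairs can be ranked at B3LYP-D3(BJ)/def2-SVP, and at B3LYP-D3(BJ)/def2-TZVP the ranking is unchanged in 144, reversed in none and lost, as too close, in 12; this pair was itself counted for the class.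

For one more pair from the class, no correction is applied: the difference at B3LYP-D3(BJ)/def2-SVP is taken over at B3LYP-D3(BJ)/def2-TZVP, and eight times out of ten that misses by 0.9 kcal/mol or less; in 144 of the 156 ranked pairs the lower member stays the same; a difference changes by 0.4 kcal/mol in the median, a reaction energy on its own shifts by 6.1 kcal/mol: at least twice as much; what is measured is the change of level, not the error of either level.

The rule, applied to this pair, misses by 0.9 kcal/mol, within the 0.9 kcal/mol allowed; and the trifluoromethyl member keeps the lower reaction energy from B3LYP-D3(BJ)/def2-SVP to B3LYP-D3(BJ)/def2-TZVP.

How often such an estimate holds was counted on some computed cases of the class; for further cases it may hold less often.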